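`N#CC[C:3]([O:2][CH2:7][C:1]#[CH:5])=[CH2:9]`

Start with the ring of six reacting atoms at the saddle point, the atoms C9, C3, O2, C7, C1 and C5, and find them in the reaction as drawn, `N#CC[C:3]([O:2][CH2:7][C:1]#[CH:5])=[CH2:9]>>N#CC[C:3](=[O:2])[CH2:9][CH:5]=[C:1]=[CH2:7]`. What is the molecule on the left? It is `[CH:5]#[C:1][CH2:7][O:2][C:3](=[CH2:9])CC#N`, an ether, and its oxygen O2 carries two different carbon arms. On one side O2 is bonded to C3, and C3 is double-bonded to C9. On the other side O2 is bonded to C7, and C7 is joined to C1, which is triple-bonded to C5. In this molecule the six atoms form an open chain: walk from C9 to C5 and you have met them all. And the molecule on the right? It is `[CH2:7]=[C:1]=[CH:5][CH2:9][C:3](=[O:2])CC#N`, a ketone that carries an allene. There O2 is the carbonyl oxygen on C3, C9 links C3 to C5, and C5, C1 and C7 make up the allene.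

As drawn, from left to right, this step is a propargyl Claisen-type [3,3]-sigmatropic rearrangement to an allene.

Which bonds have to change? You can read that off the two structures. One bond forms, C9-C5, and it joins the methylene end of the double bond to the end of the alkyne. One bond breaks, O2-C7, the link between the ether oxygen and the methylene carbon beside the alkyne. The drawing also changes the bonds between these points. C3-O2 rises to a double bond, and C9-C3 drops to a single bond. C7-C1 rises to a double bond, and C1-C5 drops from a triple to a double bond.

What does this step carry at its reacting atoms? Go round them one by one. C9 and C7 each bear two hydrogens, C5 bears one, and C1 bears none. O2 has only its two carbon neighbours. C3 is the one reacting atom with a carbon group of its own: a cyanomethyl group, which is a methylene carrying the cyano group. That cyano group stands outside the six reacting atoms, with the methylene between it and C3. In the ketone, C9 has become a methylene between the carbonyl carbon and the allene, C5 still bears its one hydrogen, and C7 is the methylene end of the allene.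

At B3LYP-D3(BJ)/def2-SVP in the gas phase: electronic energies, counted from the minimum at the reactant end of the path; a bond's progress is the share made of its change in Wiberg bond order between the path's two ends. 22.1 kcal/mol is the barrier, -29.6 kcal/mol the reaction energy. The saddle point has C9-C5 at 2.18 Å (bond order 0.34) and O2-C7 at 1.76 Å (bond order 0.55). At the saddle point the two forming and breaking bonds have come 38% of their way on the mean; its class, 206 steps computed alike, has a median of 39%, with eight of ten from 35% to 40%: this step lies inside that span. These steps split at their median reaction energy, -23.6 kcal/mol: the more downhill half has its saddle points at a median of 38%, the other half at 40%: in this class the bonds have come less far at the saddle points of the more downhill steps; this step is of the more downhill half. The 167 classes computed alike, cut in three by their median reaction energies: in the most downhill third (-107.9 kcal/mol to -35.0 kcal/mol) the classes' saddle points lie at a median of 26%, in the middle third at 39%, in the third at the uphill end (-7.8 kcal/mol to +38.4 kcal/mol) at 51%; this step's class, at -23.6 kcal/mol, is of the middle third; for related steps textbooks know this direction, the more downhill the earlier the saddle point, as the Hammond postulate. On a next step of this step's class allow for 4 points to either side of the class's median: eight of ten or more of its steps lie within that; less far the more downhill that next step is.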